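Exam question: for the step `[CH:6]#[N+:4][S-:8].CCO[C:3]1=[CH:1]CCC1>>CCO[C@@:3]12CCC[C@@H:1]1[CH:6]=[N:4][S:8]2`, how high is the barrier and what does the transition state look like?

The first thing the forecaster thought on seeing the structures was that the ethoxy group on C3 would push electron density onto C1. It reasoned that C1 would then be the nucleophilic carbon of the double bond. The forecaster reasoned that the small, hard carbon C6 would attack this site and that C6-C1 should be the more advanced of the two new bonds. S8-C3 was expected to trail, because a large third-row atom would be closing onto a carbon bearing a donor. The forecaster thought the filled alkene orbital and the empty orbital of the dipole would carry the main interaction, and it argued that the reactivity of the dipole would set the height of the barrier. The forecaster expected a strongly exothermic ring formation with both bonds still long at the saddle point, and it concluded that the transition state would be early.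

As drawn, from left to right, this step is a 1,3-dipolar cycloaddition of a nitrile sulfide to an alkene.

Partner A is `[CH:6]#[N+:4][S-:8]`, which bears N4, C6 and S8, and partner B is `CCO[C:3]1=[CH:1]CCC1`, which bears C1 and C3. As drawn, the ethoxy group stands on C3, and C1 is the other carbon of the ring double bond. Two bonds form in the step, C6-C1 and S8-C3.

The geometry comes first. For the carbon-carbon bond, the calculation sets C6-C1 at 1.51 Å at the product end of the path against C6-C1 at 2.16 Å at the transition state. The forecast of 2.20 Å for C6-C1 is 0.04 Å longer than the calculated value and counts as a hit. At the sulfur end, the optimised structures have S8-C3 at 1.90 Å at the product end of the path and S8-C3 at 3.31 Å at the transition state. The forecast of 2.60 Å for S8-C3 is 0.71 Å shorter than the calculated value.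

The next question concerns the bonds themselves, and here the charges are IAO charges and the bond orders are of Wiberg's kind, in the IAO basis, at B3LYP-D3(BJ)/def2-SVP. The two forming bonds carry C6-C1 with a bond order of 0.31 at the transition state and S8-C3 with a bond order of 0.12. The bonds of the two partners that are drawn as multiple bonds stand at C6-N4 with a bond order of 2.25 and C1-C3 with a bond order of 1.49. Measured against the whole path, C6-C1 has made 30% of its change in bond order, and S8-C3 has made 14% of its change in bond order. On average the two forming bonds stand at 22% of their change in bond order, and the calculation adds a synchronicity of 0.62 at the transition state. The blind forecast that the transition state would be early holds: this is an early transition state.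

What about the course of the path? The path has a single stage, and along the path C6-C1 changes before S8-C3. The saddle point has a single imaginary frequency of 270i cm-1. Within that motion, C6-C1 makes up 87% of the stretching of the two forming bonds in the imaginary mode, and S8-C3 makes up 13% of the stretching of the two forming bonds in the imaginary mode.

Turning to the frontier orbitals, the calculation places the HOMO of partner B at -5.7 eV at B3LYP-D3(BJ)/def2-SVP and the LUMO of partner A at -0.7 eV at B3LYP-D3(BJ)/def2-SVP. The gap from the HOMO of partner A to the LUMO of partner B at B3LYP-D3(BJ)/def2-SVP, 7.3 eV, is larger than the gap from the HOMO of partner B to the LUMO of partner A at B3LYP-D3(BJ)/def2-SVP, 5.0 eV. As for the charge on the two molecules, partner B has given up 0.17 e of charge at the transition state, and partner A has taken up 0.17 e of charge at the transition state.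

The energies remain, and energies are given in electronic energy at B3LYP-D3(BJ)/def2-TZVP//B3LYP-D3(BJ)/def2-SVP in the gas phase, unless something else is named, and a barrier is counted from the separated molecules. Bending each molecule into its saddle-point shape has a price. The electronic distortion energy of partner B at B3LYP-D3(BJ)/def2-SVP in the gas phase, 7.7 kcal/mol, is smaller than that of partner A, 10.4 kcal/mol. Against this cost stands an electronic interaction energy of -16.1 kcal/mol between the two distorted partners at the transition state at B3LYP-D3(BJ)/def2-SVP in the gas phase. Over the whole step, the calculation arrives at a -42.7 kcal/mol reaction energy in electronic energy between the separate, relaxed molecules of the two sides at B3LYP-D3(BJ)/def2-TZVP//B3LYP-D3(BJ)/def2-SVP in the gas phase.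

That leaves the height of the saddle point. The barrier in electronic energy above the separated molecules in the gas phase, always with the saddle point and the minima on both sides as optimised at B3LYP-D3(BJ)/def2-SVP, comes to 7.0 kcal/mol at M06-2X/6-311+G(d,p), 6.0 kcal/mol at M06-2X/6-31G(d), 7.2 kcal/mol at ωB97X-D/6-311+G(d,p) and 4.8 kcal/mol at B3LYP-D3(BJ)/def2-TZVP. The blind forecast of 10.0 kcal/mol for the barrier in electronic energy above the separated molecules at B3LYP-D3(BJ)/def2-TZVP//B3LYP-D3(BJ)/def2-SVP in the gas phase lies 5.2 kcal/mol over the calculated value. On the same geometries the more reliable ωB97M-V/def2-TZVP gives this step a reaction energy of -52.0 kcal/mol.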